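`c1ccc([N-:5][N+:3]#[CH:7])cc1.COCC[C:6]#[CH:4]>>COCC[c:6]1[n:5](-c2ccccc2)[n:3][cH:7][cH:4]1`

`c1ccc([N-:5][N+:3]#[CH:7])cc1.FC(F)(F)C[C:6]#[CH:4]>>FC(F)(F)C[c:6]1[n:5](-c2ccccc2)[n:3][cH:7][cH:4]1`

Each of the two reactions drawn here, read from left to right, is a 1,3-dipolar cycloaddition of a nitrile imine to an alkyne.

In both reactions one partner is the same molecule, a chain of three atoms: C7 carries one hydrogen and is triple-bonded to N3, which bears the formal positive charge, and N5 bears the formal negative charge and a phenyl ring. The other partner in both is a terminal alkyne whose triple bond joins C4, which carries one hydrogen, to C6, which carries a methylene group. Two bonds form in each reaction: the new bond C7-C4 links the two carbons that carry hydrogen, and the new bond N5-C6 links the phenyl-bearing nitrogen to the substituted alkyne carbon. No bond is drawn as breaking; C7-N3 and C4-C6, both triple in the reactants, stay as bonds of the new ring. The one group that is changed stands at the end of the alkyne's side chain. In the methoxymethyl member the methylene on C6 carries a methoxymethyl group, and in the trifluoromethyl member it carries a trifluoromethyl group. The changed group sits on no reacting atom and next to none: one methylene separates it from C6. Each product is a pyrazole, a five-membered ring of C6, N5, N3, C7 and C4, with the phenyl ring on N5 and the side chain on C6.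

The geometries come from B3LYP-D3(BJ)/def2-SVP for both kinds of energy, the harmonic frequencies from the same level; a barrier means, for both members, the height above the separated molecules; the barriers are told at B3LYP-D3(BJ)/def2-SVP, in the gas phase, all of them; a gap is called only where it is larger than 1.0 kcal/mol; the free energies are for 298.15 K, each molecule taken as an ideal gas at 1 atm; from two separated molecules a barrier in free energy also counts the free motion that is lost when the two move as one at the saddle point, which the electronic energy leaves out. In electronic energy the calculation gives 4.3 kcal/mol for the methoxymethyl member and 3.0 kcal/mol for the trifluoromethyl member, a gap of 1.3 kcal/mol with the trifluoromethyl member as the lower. The methoxymethyl member's barrier stands at 17.3 kcal/mol and the trifluoromethyl member's at 15.4 kcal/mol in free energy; between the two lies a gap of 1.9 kcal/mol, the trifluoromethyl member being the lower. The change from electronic energy to free energy moves the methoxymethyl member's barrier by +13.0 kcal/mol and the trifluoromethyl member's by +12.4 kcal/mol; the gap between the two, counted as the trifluoromethyl member's barrier less the methoxymethyl member's, changes from -1.3 kcal/mol to -1.9 kcal/mol, by 0.6 kcal/mol. Taking the counted pairs of the class together, 35 pairs of 56 reactions, a gap moves by 0.4 kcal/mol in the median where a barrier moves by 12.4 kcal/mol (sizes alone), and by 0.8 kcal/mol or less in eight pairs of ten; 20 of the pairs have a gap that is called in electronic energy: in free energy the order is kept in 14 of these, turned round in none and too close to call in 6; this pair is among those counted. As for a further pair of this class, carry the gap over from electronic energy to free energy unchanged and allow 0.8 kcal/mol, which covers eight cases of ten; a barrier by itself moves by 12.4 kcal/mol in the median, at least twice as far as a gap (0.4 kcal/mol); the 0.8 kcal/mol comes from the spread of the gaps' moves and holds nothing of the error of the harmonic treatment. This pair's gap moves by 0.6 kcal/mol, within the 0.8 kcal/mol that eight of ten keep; the trifluoromethyl member has the lower barrier in electronic energy and in free energy alike: the order holds.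

How often such an estimate holds was counted on some computed cases of the class; for further cases it may hold less often.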